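The step `C[Si](C)(C)CC[CH2:5][c:6]1[n:8][o:2][c:1](=O)[o:9]1>>C[Si](C)(C)CC[CH2:5][N:8]=[C:6]=[O:9].O=[C:1]=[O:2]` comes down to four drawn bonds: C5-N8 forms, while C5-C6, N8-O2 and C1-O9 break. As drawn, from left to right, this step is a loss of carbon dioxide from a dioxazolone to an isocyanate (the Lossen type). The reactant contains a five-membered ring of C6, N8, O2, C1 and O9, and C5, the methylene end of the chain that bears the trimethylsilyl group, is attached to C6. On the product side, C5 stands on N8, and N8, C6 and O9 make up the isocyanate group. The ring carbon C1 leaves with O2 and its carbonyl oxygen as carbon dioxide. In the isocyanate, C6-O9 rises to a double bond; in the carbon dioxide, O2-C1 rises to a double bond. The silicon atom, its three methyl groups and the two other methylene groups keep their bonds as drawn.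

The saddle point of this step and the minima on both sides were optimised at B3LYP-D3(BJ)/def2-SVP in the gas phase; every other level in this account is a single point on those structures. Three questions are open. How high is the barrier at the geometry's own level? What do the other levels give for this saddle point? By how much, and in which direction, does each of them differ from the geometry's own level?

For the energies, what follows is electronic energy at B3LYP-D3(BJ)/def2-SVP in the gas phase wherever nothing else is named, with each barrier counted from the reactant at its lowest located minimum. The saddle point itself comes with a 38.8 kcal/mol barrier in electronic energy above the reactant at its lowest located minimum at B3LYP-D3(BJ)/def2-SVP in the gas phase. A change of basis set alone brings a 34.5 kcal/mol barrier in electronic energy above the reactant at its lowest located minimum at B3LYP-D3(BJ)/def2-TZVP//B3LYP-D3(BJ)/def2-SVP in the gas phase. With a second functional on that basis set, the calculation has a 43.5 kcal/mol barrier in electronic energy above the reactant at its lowest located minimum at PBE0-D3(BJ)/def2-TZVP//B3LYP-D3(BJ)/def2-SVP in the gas phase. A third functional on the same basis set yields a 41.7 kcal/mol barrier in electronic energy above the reactant at its lowest located minimum at ωB97M-V/def2-TZVP//B3LYP-D3(BJ)/def2-SVP in the gas phase.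

The other end of the step comes next, with the isocyanate and carbon dioxide set against the reactant. The geometry's own level assigns it a -39.0 kcal/mol reaction energy in electronic energy between the separate, relaxed molecules of the two sides at B3LYP-D3(BJ)/def2-SVP in the gas phase. The change of basis set brings a -43.7 kcal/mol reaction energy in electronic energy between the separate, relaxed molecules of the two sides at B3LYP-D3(BJ)/def2-TZVP//B3LYP-D3(BJ)/def2-SVP in the gas phase. The second functional on that basis set brings a -35.3 kcal/mol reaction energy in electronic energy between the separate, relaxed molecules of the two sides at PBE0-D3(BJ)/def2-TZVP//B3LYP-D3(BJ)/def2-SVP in the gas phase. The third one brings a -36.4 kcal/mol reaction energy in electronic energy between the separate, relaxed molecules of the two sides at ωB97M-V/def2-TZVP//B3LYP-D3(BJ)/def2-SVP in the gas phase.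

Each barrier can now be set against the geometry's own level, in the same sequence. In electronic energy in the gas phase, the change from B3LYP-D3(BJ)/def2-SVP to B3LYP-D3(BJ)/def2-TZVP//B3LYP-D3(BJ)/def2-SVP lowers the barrier, counted from the reactant at its lowest located minimum, by 4.3 kcal/mol. For the second functional, in electronic energy in the gas phase, the change from B3LYP-D3(BJ)/def2-SVP to PBE0-D3(BJ)/def2-TZVP//B3LYP-D3(BJ)/def2-SVP raises the barrier, counted from the reactant at its lowest located minimum, by 4.6 kcal/mol. For the third, in electronic energy in the gas phase, the change from B3LYP-D3(BJ)/def2-SVP to ωB97M-V/def2-TZVP//B3LYP-D3(BJ)/def2-SVP raises the barrier, counted from the reactant at its lowest located minimum, by 2.9 kcal/mol.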